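Bonds to make and break in `COC(=O)[CH2:4][C:7]1([S@@:8](C)=[O:5])CCCC1>>COC(=O)[CH:4]=[C:7]1CCCC1.C[S:8][OH:5]`: H4-O5 forms, H4-C4 breaks, C7-S8 breaks. The step drawn here, read from left to right, is a sulfoxide syn elimination. The reactant `COC(=O)[CH2:4][C:7]1([S@@:8](C)=[O:5])CCCC1` is a methyl ester that carries a sulfoxide on a cyclopentane ring. C4 is the methylene carbon between the ester carbonyl carbon and C7, and H4 is one of its two hydrogens. C7 is a quaternary ring carbon: its four neighbours are two ring carbons, C4 and S8. S8 is a stereocentre as drawn and bears a methyl group, O5 and C7. O5, the sulfoxide oxygen, is the atom that receives H4 from C4, the carbon next to C7. New in the alkene `COC(=O)[CH:4]=[C:7]1CCCC1`: C4-C7 rises to a double bond, exocyclic to the five-membered ring, and C4 now bears one hydrogen and the ester group. New in the second product `C[S:8][OH:5]`: S8-O5 drops to a single bond, O5 now bears the former H4, and S8 now bears just the methyl group and O5.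

Geometries from B3LYP-D3(BJ)/def2-SVP; on them electronic energies in the gas phase, barriers from the reactant at its lowest located minimum. This step's barrier reads 19.6 kcal/mol at B3LYP-D3(BJ)/def2-SVP and 24.5 kcal/mol at B3LYP-D3(BJ)/def2-TZVP, a move by +4.9 kcal/mol. The moves of 121 steps computed alike in its class have the median +6.1 kcal/mol; the middle eight tenths reach from +5.0 kcal/mol to +7.2 kcal/mol: this step lies under the lower end of that span. For a next step of this class computed alike, add the class's median to its barrier at B3LYP-D3(BJ)/def2-SVP and allow 1.1 kcal/mol either way for the barrier at B3LYP-D3(BJ)/def2-TZVP: it held in eight of ten or more of these steps. By themselves this step's two barriers differ by 4.9 kcal/mol; the median puts the sum at 25.7 kcal/mol, a distance of 1.2 kcal/mol: outside the allowance. This step belongs to the 121 steps counted.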